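`C[Si](C)(C)[N:2]=[N+:5]=[N-:1].C/[CH:6]=[CH:3]\C=O`

The ring in which the bonds change at the saddle point holds five atoms, N2, N5 and N1 of the azide and C3 and C6 of the alkene, in the reaction `C[Si](C)(C)[N:2]=[N+:5]=[N-:1].C/[CH:6]=[CH:3]\C=O>>C[Si](C)(C)[N:2]1[N:5]=[N:1][C@@H:3](C=O)[C@H:6]1C`. The step drawn here, read from left to right, is a 1,3-dipolar cycloaddition of an azide to an alkene. In `C[Si](C)(C)[N:2]=[N+:5]=[N-:1]` the silicon atom is bonded to N2, and N1 is the open end of the nitrogen chain. In `C/[CH:6]=[CH:3]\C=O` C3 carries the aldehyde group and C6 the methyl group. The drawn product links N2 to C6 and N1 to C3, so N2-C6 and N1-C3 are the two new bonds. C6-C3 drops to a single bond, and N2-N5 drops to a single bond. How high is the barrier to this ring closure, what does the reaction energy come to, and how far do these numbers differ from one level to the next?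

The saddle point and the minima on both sides were optimised at B3LYP-D3(BJ)/def2-SVP, and every other level named here is a single point on those structures. For the energies, unless something else is named, barriers are counted from the separated molecules and given in electronic energy, in the gas phase, at B3LYP-D3(BJ)/def2-SVP. The step has a barrier of 13.8 kcal/mol above the separated molecules, in electronic energy at B3LYP-D3(BJ)/def2-SVP in the gas phase. It comes with a reaction energy that comes to -16.7 kcal/mol between the separate, relaxed molecules of the two sides, in electronic energy at B3LYP-D3(BJ)/def2-SVP in the gas phase.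

The basis set is the next thing to exchange. The same two structures then yield a barrier of 12.8 kcal/mol above the separated molecules, in electronic energy at B3LYP-D3(BJ)/6-31G(d)//B3LYP-D3(BJ)/def2-SVP in the gas phase. The two sides of the step stand at a reaction energy that comes to -18.5 kcal/mol between the separate, relaxed molecules of the two sides, in electronic energy at B3LYP-D3(BJ)/6-31G(d)//B3LYP-D3(BJ)/def2-SVP in the gas phase. Going from B3LYP-D3(BJ)/def2-SVP to B3LYP-D3(BJ)/6-31G(d)//B3LYP-D3(BJ)/def2-SVP, in electronic energy in the gas phase, moves the barrier, counted from the separated molecules, by 1.0 kcal/mol: the two values count as about the same.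

Then B3LYP/def2-SVP and B3LYP/6-31G(d) take their turn, one basis set after the other. The calculation now arrives at a barrier of 22.6 kcal/mol above the separated molecules, in electronic energy at B3LYP/def2-SVP//B3LYP-D3(BJ)/def2-SVP in the gas phase, paired with a reaction energy that comes to -8.2 kcal/mol between the separate, relaxed molecules of the two sides, in electronic energy at B3LYP/def2-SVP//B3LYP-D3(BJ)/def2-SVP in the gas phase. Going from B3LYP-D3(BJ)/def2-SVP to B3LYP/def2-SVP//B3LYP-D3(BJ)/def2-SVP, in electronic energy in the gas phase, raises the barrier, counted from the separated molecules, by 8.8 kcal/mol. With the other basis set, the step carries a barrier of 21.6 kcal/mol above the separated molecules, in electronic energy at B3LYP/6-31G(d)//B3LYP-D3(BJ)/def2-SVP in the gas phase, paired with a reaction energy that comes to -9.9 kcal/mol between the separate, relaxed molecules of the two sides, in electronic energy at B3LYP/6-31G(d)//B3LYP-D3(BJ)/def2-SVP in the gas phase. Going from B3LYP-D3(BJ)/def2-SVP to B3LYP/6-31G(d)//B3LYP-D3(BJ)/def2-SVP, in electronic energy in the gas phase, raises the barrier, counted from the separated molecules, by 7.8 kcal/mol.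

One more single point remains. On the same structures the step shows a barrier of 16.7 kcal/mol above the separated molecules, in electronic energy at PBE0-D3(BJ)/def2-TZVP//B3LYP-D3(BJ)/def2-SVP in the gas phase. Its two sides are separated by a reaction energy that comes to -19.7 kcal/mol between the separate, relaxed molecules of the two sides, in electronic energy at PBE0-D3(BJ)/def2-TZVP//B3LYP-D3(BJ)/def2-SVP in the gas phase. Going from B3LYP-D3(BJ)/def2-SVP to PBE0-D3(BJ)/def2-TZVP//B3LYP-D3(BJ)/def2-SVP, in electronic energy in the gas phase, raises the barrier, counted from the separated molecules, by 2.9 kcal/mol.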